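`c1(c[c:3]([C@H:5]2[CH2:4][CH2:7][CH2:6][CH2:1][N:2]2C(OCc2ccccc2)=O)ccc1)N1CCN(CC1)C1CCCC1`

Take the rings in turn. A piperidine sits at the centre, and its C5 is bonded through C3 to a benzene ring. That benzene ring carries a piperazine, attached through a nitrogen, meta to C3, and the far nitrogen of the piperazine holds a cyclopentane ring. On N2 of the piperidine sits a carbamate, whose oxygen leads through a methylene group to another benzene ring. Here is the molecule: `c1(c[c:3]([C@H:5]2[CH2:4][CH2:7][CH2:6][CH2:1][N:2]2C(OCc2ccccc2)=O)ccc1)N1CCN(CC1)C1CCCC1`. The energies and geometries were produced by OrbMol v2, a neural network potential. What moves? Walk the loop C1-C6-C7-C4-C5-N2 and step back to C1. The motion is a piperidine ring moving out of its chair. The carbamate carbonyl rides on N2, and the aryl group rides on C5, the neighbour of N2. The drawing fixes the handedness at C5 and leaves the shape of the ring open, and that gives you your questions. Which way does the aryl group point? In the chair, C3 on C5 is axial. Is this chair the better of the pair? Whether this chair is the lower of the two was not computed. Where does the ring go from here? The two minima are a chair and a boat-like form. And what happens at N2, the atom bearing the carbonyl? The sum of the three bond angles at N2 is about 355° in the chair, 360° at the top and about 360° in the boat-like form. How deep is the fold along the way? The total pucker of the ring goes from 0.55 Å in the chair to 0.58 Å at the top and to 0.72 Å in the boat-like form. The potential stands in for ωB97M-V in def2-TZVPD. What does the walk cost you? Values are gas-phase electronic energy, counted from the first minimum. The ring makes a climb of 6.0 kcal/mol to the saddle point. The barrier rests on one starting conformer. The end lies 2.6 kcal/mol above the start. From the boat-like form, the ring faces a barrier of 3.4 kcal/mol for the way back. Where does this walk stop? The other chair lies beyond this step and was left out.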